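At the reactant end of the path, before any bond has started to change, two separate molecules are present, and the whole change is drawn in `COC(=O)C[C:7]#[N+:4][S-:2].CS[C:3](C)=[CH2:1]>>COC(=O)C[C:7]1=[N:4][S:2][CH2:1][C@:3]1(C)SC`. As drawn, from left to right, this step is a 1,3-dipolar cycloaddition of a nitrile sulfide to an alkene.

The nitrile sulfide `COC(=O)C[C:7]#[N+:4][S-:2]` holds a chain of three reacting atoms: C7 is joined to N4 by a triple bond, and S2 is bonded to N4 alone. N4 is drawn with a formal positive charge and S2 with a formal negative charge. Beyond this chain, C7 carries a methylene group, and that methylene is bonded to the carbonyl carbon of a methyl ester. The ester group thus stands one atom away from C7, and neither N4 nor S2 carries any further group.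

The alkene `[CH2:1]=[C:3](C)SC` has its double bond between C3 and C1, and its two ends differ. C1 is a bare methylene end, with two hydrogens and no other group. C3 bears two groups: a methyl group and a methylthio group, whose sulfur is bonded directly to C3.

To reach the product `COC(=O)C[C:7]1=[N:4][S:2][CH2:1][C@:3]1(C)SC`, two bonds must form. Each joins one end of the three-atom chain to one end of the alkene double bond. C7-C3 forms between the carbon of the nitrile sulfide and the substituted end of the alkene, and S2-C1 forms between the sulfur and the methylene end. No bond breaks. Two existing bonds change their order: C3-C1 drops to a single bond, and C7-N4, a triple bond in the reactant, is drawn as a double bond in the product.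

The product contains a five-membered ring that runs through C7, N4, S2, C1 and C3, and it is drawn with no formal charges. In this ring, C3 holds the methyl group and the methylthio group beside its bonds to C1 and C7, and it is drawn with a defined configuration. C7 keeps the methylene that carries the ester group, so the ester chain and the methylthio group end on neighbouring ring atoms.

Energies are electronic, at B3LYP-D3(BJ)/def2-SVP in the gas phase, counted from the complex of the two partners; how far a bond has come means the share made of its change in Wiberg bond order between the path's two ends. The barrier comes to 18.5 kcal/mol, the reaction energy to -32.9 kcal/mol. The saddle point has C7-C3 at 2.27 Å (bond order 0.28) and S2-C1 at 2.67 Å (bond order 0.30). The 410 steps of its class, computed alike, have a median of 27% for how far the two forming bonds have come at the saddle point, and eight of ten lie between 22% and 32%; here it is 30% on the mean: this step lies inside that span. These steps split at their median reaction energy, -33.6 kcal/mol: the more downhill half has its saddle points at a median of 26%, the other half at 29%: in this class the bonds have come less far at the saddle points of the more downhill steps; this step is of the less downhill half. Three classes computed alike, in the order of their median reaction energies, each with that median and with the median of how far the bonds have come at its saddle points: this step's own class, 410 steps: -33.6 kcal/mol, 27%; 37 steps of the kind a transfer of two hydrogens from formic acid to an imine, drawn as one step: -17.3 kcal/mol, 50%; 409 steps of the kind a retro-hetero-Diels-Alder loss of carbon dioxide from a 3,6-dihydro-2-pyranone to a diene: -0.4 kcal/mol, 53%. In this step's class the bonds have come within 5 points of the class's median in eight of ten or more of the steps: so much to allow for on a next step of the class; less far the more downhill that next step is. On the same geometries the more reliable ωB97M-V/def2-TZVP gives this step a reaction energy of -42.1 kcal/mol. At ωB97M-V/def2-TZVP the median reaction energy for this step's class would be about -44 kcal/mol in place of -33.6 kcal/mol.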